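For the step `C[CH:8]=[N+:2]=[N-:1].C[C:6]#[C:5]C1CCC1>>C[C@@H:8]1[N:2]=[N:1][C:5](C2CCC2)=[C:6]1C`, how high is the barrier at each of four levels of theory, and by how much do those values differ from the value at the level of the geometry?

Two new bonds have to be made, C8-C6 and N1-C5, and no bond breaks outright as drawn. C8-N2 drops to a single bond. C6-C5 starts as a triple bond and ends as a double bond. C8 carries a methyl group and a hydrogen, C6 a methyl group and C5 the cyclobutane ring, and all three carbons end up in a new ring with N1 and N2. As drawn, from left to right, this step is a 1,3-dipolar cycloaddition of a diazo compound to an alkyne.

At the saddle point the reacting atoms form a ring of five atoms. The saddle point and the minima on both sides were optimised at B3LYP-D3(BJ)/def2-SVP, and every other level is a single point on those geometries. How high does each level place this saddle point? And what does each give for the reaction energy? Energies are given in electronic energy at B3LYP-D3(BJ)/def2-SVP in the gas phase and a barrier is counted from the separated molecules, unless something else is named.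

For the structures as optimised, the calculation gives a 13.9 kcal/mol barrier in electronic energy above the separated molecules at B3LYP-D3(BJ)/def2-SVP in the gas phase. Keeping the basis set of the optimisation, the next single point yields a 13.5 kcal/mol barrier in electronic energy above the separated molecules at PBE0-D3(BJ)/def2-SVP//B3LYP-D3(BJ)/def2-SVP in the gas phase. With a different basis set, the third level brings a 16.7 kcal/mol barrier in electronic energy above the separated molecules at M06-2X/6-311+G(d,p)//B3LYP-D3(BJ)/def2-SVP in the gas phase. The fourth level, on that same basis set, yields a 17.3 kcal/mol barrier in electronic energy above the separated molecules at ωB97X-D/6-311+G(d,p)//B3LYP-D3(BJ)/def2-SVP in the gas phase.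

Now the two ends of the step. The structures on either side return a reaction energy that comes to -55.8 kcal/mol in electronic energy between the separate, relaxed molecules of the two sides at B3LYP-D3(BJ)/def2-SVP in the gas phase. Next comes a reaction energy that comes to -64.2 kcal/mol in electronic energy between the separate, relaxed molecules of the two sides at PBE0-D3(BJ)/def2-SVP//B3LYP-D3(BJ)/def2-SVP in the gas phase. The third level brings a reaction energy that comes to -56.2 kcal/mol in electronic energy between the separate, relaxed molecules of the two sides at M06-2X/6-311+G(d,p)//B3LYP-D3(BJ)/def2-SVP in the gas phase. The fourth closes the series with a reaction energy that comes to -59.4 kcal/mol in electronic energy between the separate, relaxed molecules of the two sides at ωB97X-D/6-311+G(d,p)//B3LYP-D3(BJ)/def2-SVP in the gas phase.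

How large is each shift in the barrier against the level of the geometry? Going from B3LYP-D3(BJ)/def2-SVP to PBE0-D3(BJ)/def2-SVP//B3LYP-D3(BJ)/def2-SVP, in electronic energy in the gas phase, moves the barrier, counted from the separated molecules, by 0.4 kcal/mol: the two values count as about the same. For the third level, going from B3LYP-D3(BJ)/def2-SVP to M06-2X/6-311+G(d,p)//B3LYP-D3(BJ)/def2-SVP, in electronic energy in the gas phase, raises the barrier, counted from the separated molecules, by 2.8 kcal/mol. For the fourth, going from B3LYP-D3(BJ)/def2-SVP to ωB97X-D/6-311+G(d,p)//B3LYP-D3(BJ)/def2-SVP, in electronic energy in the gas phase, raises the barrier, counted from the separated molecules, by 3.4 kcal/mol.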